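Look with me at the frontier orbitals of two molecules, and begin by naming them: partner A is `C[C:13]1=[CH:5][CH:6]=[C:4](C(F)(F)F)[CH2:11][CH2:9]1`, which bears C11, C4, C5, C6, C9, H11, H9 and C13, and partner B is `N#C/[CH:8]=[CH:7]\C#N`, which bears C7 and C8. Where do their orbitals lie? On partner A you find the HOMO of partner A at -6.2 eV at B3LYP-D3(BJ)/def2-SVP and the LUMO of partner A at -1.4 eV at B3LYP-D3(BJ)/def2-SVP. On partner B you find the HOMO of partner B at -8.5 eV at B3LYP-D3(BJ)/def2-SVP and the LUMO of partner B at -3.2 eV at B3LYP-D3(BJ)/def2-SVP. Which pairing of a filled orbital with an empty one is the closer? The gap from the HOMO of partner B to the LUMO of partner A at B3LYP-D3(BJ)/def2-SVP, 7.1 eV, is larger than the gap from the HOMO of partner A to the LUMO of partner B at B3LYP-D3(BJ)/def2-SVP, 3.1 eV.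

Now the reaction itself, as drawn: `C[C:13]1=[CH:5][CH:6]=[C:4](C(F)(F)F)[CH2:11][CH2:9]1.N#C/[CH:8]=[CH:7]\C#N>>C[c:13]1[cH:5][cH:6][c:4](C(F)(F)F)[cH:11][cH:9]1.N#C[CH2:8][CH2:7]C#N`. As drawn, from left to right, this step is a transfer of two hydrogens from a dihydroarene to an alkene, drawn as one step.

Read the labels with me. Two bonds break, H11-C11 and C9-H9, and two bonds form, H11-C8 and H9-C7. C11 and C9 are neighbouring methylene carbons of the ring. The trifluoromethyl group sits on C4, next to C11, and the methyl group sits on C13, next to C9. C7 and C8 each carry a cyano group. C8-C7 drops to a single bond. What does the saddle point look like, and do the two hydrogens move in turn or in step?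

The saddle point has a single imaginary frequency of 1344i cm-1. How long are the four bonds there? The optimised structure has H11-C8 at 1.45 Å and H9-C7 at 1.50 Å and H11-C11 at 1.31 Å and C9-H9 at 1.29 Å at the transition state. And where did the two breaking bonds begin? You read an H11-C11 distance of 1.11 Å at the reactant end of the path and a C9-H9 distance of 1.10 Å.

The charges are IAO charges and the bond orders are of Wiberg's kind, in the IAO basis, at B3LYP-D3(BJ)/def2-SVP. How far has each of the four bonds come? H11-C8 stands at 42% of its change in bond order at the transition state, and H9-C7 stands at 38% of its change in bond order. H11-C11 stands at 44% of its change in bond order, and C9-H9 stands at 41% of its change in bond order. On average the four forming and breaking bonds stand at 41% of their change in bond order. Where between the two ends does that place the saddle point? This is a central transition state. What about the old double bonds? In the ring you find C13-C5 with a bond order of 1.61 at the transition state and C6-C4 with a bond order of 1.61. Between the alkene carbons you find C8-C7 with a bond order of 1.26.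

Back to the question of timing. Along the path H11-C8 and H9-C7 change together, and along the path H11-C11 and C9-H9 change together. Along the path the bonds change in one stage.

Which partner gives electrons on the way up? Partner A has given up 0.28 e of charge at the transition state, and partner B has taken up 0.28 e of charge at the transition state.

Now for the energies. Here the level is ωB97M-V/def2-TZVP//B3LYP-D3(BJ)/def2-SVP in the gas phase, energies are told in free energy (harmonic, 1 M) and a barrier is measured from the complex of the two partners, save where something else is named. What does it cost to bend each partner into shape? The electronic distortion energy of partner A at B3LYP-D3(BJ)/def2-SVP in the gas phase, 35.4 kcal/mol, is larger than that of partner B, 13.0 kcal/mol. And what comes back from the contact between them? The 35.4 kcal/mol of electronic energy to distort partner A, the 13.0 kcal/mol of electronic energy to distort partner B and the electronic interaction energy of -29.0 kcal/mol between them add up to the barrier of 19.4 kcal/mol in electronic energy above the separated molecules at B3LYP-D3(BJ)/def2-SVP in the gas phase.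

How high is the step, then? The calculation arrives at a barrier that comes to 35.1 kcal/mol above the complex of the two partners, in free energy (harmonic, 1 M) at ωB97M-V/def2-TZVP//B3LYP-D3(BJ)/def2-SVP in the gas phase. And where does the step end? Its two ends are separated by a -37.5 kcal/mol reaction energy between the minima at the two ends of the path, in free energy (harmonic, 1 M) at ωB97M-V/def2-TZVP//B3LYP-D3(BJ)/def2-SVP in the gas phase.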